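`C=[CH:8][N:7](N)[C:3](C)=O`

Three groups sit on N7 of `C=[CH:8][N:7](N)[C:3](C)=O`: an amino group, an acetyl group attached through its carbonyl carbon C3, and a vinyl group attached through C8. Beyond N7, C3 carries a methyl group and the carbonyl oxygen. Beyond N7, C8 carries H8 and a methylene end, joined to it by a double bond. H8 is the one hydrogen on C8, and the two hydrogens of the methylene end stand on no list of bonds that change. No atom of the reactant bears a formal charge as drawn. The step as drawn is `C=[CH:8][N:7](N)[C:3](C)=O>>C[CH:3]=O.C=[C:8]=[N:7]N`. Its class: steps of two public data sets, computed anew, in which bonds between the same elements form, break and change their order in the same pattern.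

One molecule goes in and two come out. Two bonds break, C8-H8 and N7-C3, and one forms, C3-H8: hydrogen H8 passes from the vinyl carbon to the acetyl carbon, and the acetyl group parts from the nitrogen. N7-C8 rises to a double bond. The new bond gives C3 the hydrogen of an aldehyde, and `C[CH:3]=O` is acetaldehyde. C8 now bears no hydrogen and stands doubly bonded to N7 and to the methylene end, while N7 keeps its amino group: `C=[C:8]=[N:7]N` is a ketenimine with that amino group on its nitrogen. The nitrogen-nitrogen bond, the carbonyl oxygen and the methyl group stay as drawn on both sides. At the saddle point the reacting atoms C3, H8, C8 and N7 form a ring of four atoms.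

On geometries from B3LYP-D3(BJ)/def2-SVP throughout: electronic energies in the gas phase, with barriers from the minimum at the reactant end of the path. 95.5 kcal/mol at B3LYP/def2-SVP, 95.7 kcal/mol at B3LYP-D3(BJ)/def2-SVP: this step's barrier moves by +0.2 kcal/mol between the two. The class's own record, 86 steps computed alike: a median move of -0.3 kcal/mol, eight of ten from -0.7 kcal/mol to +0.2 kcal/mol: this step lies at the upper edge of that span. Between B3LYP/def2-SVP and B3LYP-D3(BJ)/def2-SVP the class's median move is small, -0.3 kcal/mol: on a next step of this class computed alike it is the allowance that counts: 0.5 kcal/mol around the barrier at B3LYP/def2-SVP with the median added, as in eight of ten or more of these steps. For this step too the sum came within the allowance: 95.2 kcal/mol, 0.5 kcal/mol from its barrier at B3LYP-D3(BJ)/def2-SVP; without the median added the miss is 0.2 kcal/mol; this step is one of the 86 steps counted.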